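`CC(=O)N(C)[C:5](=[CH2:9])[N-:6][N+:2]#[C:8]c1ccccc1>>CC(=O)N(C)[C:5]1=[N:6][N:2]=[C:8](c2ccccc2)[CH2:9]1`

`FC(F)[C:5](=[CH2:9])[N-:6][N+:2]#[C:8]c1ccccc1>>FC(F)[C:5]1=[N:6][N:2]=[C:8](c2ccccc2)[CH2:9]1`

Taken from left to right as drawn, the one reaction is a 1,5-electrocyclisation of an N-vinyl nitrile imine and so is the other.

One group is exchanged between the two structures: the acetyl(methyl)amino member carries an acetyl(methyl)amino group on C5, joined through its nitrogen, and the difluoromethyl member carries a difluoromethyl group there, joined through its carbon. On the left-hand side each reaction has an open chain. C5 is doubly bonded to the methylene carbon C9 and singly bonded to N6, which bears a formal negative charge; N6 is bonded to N2, which bears a formal positive charge and is triply bonded to C8, and C8 carries a phenyl group. The right-hand side of each reaction is a neutral five-membered ring. Its atoms run C5, N6, N2, C8, C9 and back to C5. The bond changes are common to both members. C8-C9 forms, and it is the one new bond, closing the ring between the two ends of the chain. No atom pair bonded on the left-hand side is parted on the right-hand side. C5-C9 drops to a single bond, N6-C5 rises to a double bond, and C8-N2, triple on the left-hand side, is double on the right-hand side. The formal charges on N6 and N2 are gone. The changed group stands on C5 on both sides, and C5 is an atom whose bonds change: on the right-hand side it is a ring atom, with C9 and N6 as its neighbours in the ring.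

Neither the level nor the medium changes: each number is a reaction energy at B3LYP-D3(BJ)/def2-SVP in the gas phase; reaction energies are ranked with their signs, the more negative being the lower, and not ranked at 1.0 kcal/mol or less apart; reactants and products keep the structures optimised at B3LYP-D3(BJ)/def2-SVP, where their harmonic frequencies are computed as well; one definition serves both members: right-hand side less left-hand side, taken between the reactant and the product, each at its lowest located minimum; in the free energies the temperature is 298.15 K and each molecule is an ideal gas at 1 atm.

The acetyl(methyl)amino member has a reaction energy of -43.4 kcal/mol in electronic energy, the difluoromethyl member one of -38.7 kcal/mol; the acetyl(methyl)amino member's reaction energy is the lower of the two, by 4.7 kcal/mol.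

In free energy the reaction energy of the acetyl(methyl)amino member is -39.5 kcal/mol and that of the difluoromethyl member -35.1 kcal/mol, so that the acetyl(methyl)amino member lies 4.4 kcal/mol lower.

Run the difluoromethyl member's reaction forwards and the acetyl(methyl)amino member's backwards, on paper: the energy of that exchange is the difluoromethyl member's reaction energy less the acetyl(methyl)amino member's.

As the kind of energy changes, the acetyl(methyl)amino member's reaction energy shifts by +3.9 kcal/mol, the difluoromethyl member's by +3.6 kcal/mol; that takes the difference from +4.7 kcal/mol to +4.4 kcal/mol: a change of 0.3 kcal/mol.

For 86 pairs from 59 reactions of the class, the median shift of a reaction energy is 3.6 kcal/mol in size, the median change of a difference 0.3 kcal/mol; eight in ten differences change by 0.7 kcal/mol or less; for the 54 pairs that can be ranked in electronic energy, the ranking in free energy is the same in 49, reversed in none and too close to call in 5; that count includes this pair.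

If a further pair from the class is to be judged, take the difference as it stands in electronic energy and use that value in free energy: eight pairs out of ten stay within 0.7 kcal/mol; in 49 of the 54 ranked pairs the lower member stays the same; for a single reaction energy the median shift is 3.6 kcal/mol, two times the difference's 0.3 kcal/mol or more; agreement between the two settings is counted; the accuracy of the harmonic treatment is a separate matter.

Carried over unchanged, this pair's difference would be off by 0.3 kcal/mol, within the 0.7 kcal/mol allowed; and the acetyl(methyl)amino member keeps the lower reaction energy from electronic energy to free energy.

How often such an estimate holds was counted on some computed cases of the class; for further cases it may hold less often.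

On the same geometries the more reliable ωB97M-V/def2-TZVP gives electronic reaction energies of -53.7 kcal/mol for the acetyl(methyl)amino member and -50.5 kcal/mol for the difluoromethyl member.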